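`C[C:5](=[O:2])[CH:8]=[C:10]=[O:1].FC(F)(F)[C:4]#[CH:9]>>C[c:5]1[o:2][cH:9][c:4](C(F)(F)F)[c:10](=[O:1])[cH:8]1`

`C[C:5](=[O:2])[CH:8]=[C:10]=[O:1].Clc1ccc([C:4]#[CH:9])cc1>>C[c:5]1[o:2][cH:9][c:4](-c2ccc(Cl)cc2)[c:10](=[O:1])[cH:8]1`

The two reactions drawn here belong to one class: read from left to right, each is a [4+2] cycloaddition of an alpha-oxoketene with an alkyne to a 4H-pyran-4-one.

What stays the same in the trifluoromethyl member and the 4-chlorophenyl member is the alpha-oxoketene and the set of reacting atoms. In this molecule a methyl group stands on the ketone carbon C5, which carries O2 and is joined by a single bond to C8. C8 bears one hydrogen and is double-bonded to the ketene carbon C10, which is double-bonded in turn to O1. The partner in each reaction is a terminal alkyne with the triple bond C9-C4, where C9 bears a hydrogen. Two bonds form in each reaction, O2-C9 and C10-C4, and no bond is drawn as breaking. C5-C8 rises to a double bond, O2-C5 drops to a single bond, C8-C10 drops to a single bond, and C9-C4 is drawn as a double bond in the product.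

The two reactions differ in one group, the one on C4: the trifluoromethyl member carries a trifluoromethyl group there, the 4-chlorophenyl member a 4-chlorophenyl group. C4 takes on one of the new bonds, so the changed group stands directly on a reacting atom. Each product holds one six-membered ring with a single ring oxygen. That ring runs through O2, C9, C4, C10, C8 and C5, with the methyl group on C5 and O1 on C10 as a ring ketone oxygen.

Each structure is optimised at B3LYP-D3(BJ)/def2-SVP, and the harmonic frequencies are computed on it at the same level; either member's barrier starts from the separated molecules; the level and the medium stay the same throughout: B3LYP-D3(BJ)/def2-SVP, in the gas phase; no lower barrier is named where the two lie within 1.0 kcal/mol; a free energy here means 298.15 K and an ideal gas at 1 atm for every molecule; at the saddle point the two molecules move as one: of two molecules' translation and rotation only one molecule's is left, and the free energy counts that loss where the electronic energy does not.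

For the trifluoromethyl member the barrier in electronic energy is 13.8 kcal/mol, for the 4-chlorophenyl member it is 17.0 kcal/mol: the trifluoromethyl member has the lower barrier, by 3.2 kcal/mol.

The barriers in free energy are 26.3 kcal/mol for the trifluoromethyl member and 29.9 kcal/mol for the 4-chlorophenyl member; the trifluoromethyl member's is the lower by 3.6 kcal/mol.

With the change of the kind of energy the trifluoromethyl member's barrier moves by +12.5 kcal/mol and the 4-chlorophenyl member's by +12.9 kcal/mol; the 4-chlorophenyl member's barrier less the trifluoromethyl member's makes a gap of +3.2 kcal/mol before the change and of +3.6 kcal/mol after, a move of 0.4 kcal/mol.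

With 299 pairs of 216 reactions of this class counted, a gap moves by 0.5 kcal/mol in the median where a barrier moves by 12.7 kcal/mol (sizes alone), and by 0.8 kcal/mol or less in eight pairs of ten; 196 of the pairs have a gap that is called in electronic energy: in free energy the order is kept in 170 of these, turned round in none and too close to call in 26; the count takes in this pair too.

As for a further pair of this class, carry the gap over from electronic energy to free energy unchanged and allow 0.8 kcal/mol, which covers eight cases of ten; against a gap's 0.5 kcal/mol, a barrier's own median move is 12.7 kcal/mol: twice as much or more; how true the harmonic treatment is lies outside these numbers.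

Worked on this pair: a move of 0.4 kcal/mol, within the allowance of 0.8 kcal/mol; the trifluoromethyl member has the lower barrier in electronic energy and in free energy alike: the order holds.

How often such an estimate holds was counted on some computed cases of the class; for further cases it may hold less often.

Outside that comparison, on the same geometries, the more reliable ωB97M-V/def2-TZVP gives electronic barriers of 21.4 kcal/mol for the trifluoromethyl member and 25.1 kcal/mol for the 4-chlorophenyl member.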